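`[BH3-:1][NH3+:4].COC[C@H](C)[CH:3]=[O:2]>>[BH2:1][NH2:4].COC[C@H](C)[CH2:3][OH:2]`

`[BH3-:1][NH3+:4].C[C@H](c1ccc(Br)cc1)[CH:3]=[O:2]>>[BH2:1][NH2:4].C[C@H](c1ccc(Br)cc1)[CH2:3][OH:2]`

The two reactions shown share their class: either one, taken from left to right as drawn, is a transfer of two hydrogens from an amine borane to a carbonyl group.

Single change between the two: the methoxymethyl member has a methoxymethyl group where the 4-bromophenyl member has a 4-bromophenyl group. That group hangs on the unlabelled carbon bonded to C3, on both sides of the arrow, which puts it one carbon away from C3 and on no atom whose bonds change. That carbon also bears a methyl group and a hydrogen. In the methoxymethyl member the attached atom is the methylene carbon of the group, with the ether oxygen beyond it. In the 4-bromophenyl member it is a carbon of the six-membered ring, with bromine on the ring carbon opposite.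

Left-hand side, each member: the amine borane, with H1 on B1 and H4 on N4, plus an aldehyde whose carbonyl group is C3 and O2. Right-hand side, each member: a neutral boron-nitrogen compound with two hydrogens on B1 and two on N4, plus a primary alcohol. New on the right: H4-O2, which makes the hydroxyl group, and H1-C3, which makes C3 a methylene carbon. Gone: H4-N4 and B1-H1. C3-O2 drops to a single bond. The formal charges on B1 and N4, negative and positive, are gone as well.

A reaction energy is, for both members, the difference between the separate, relaxed molecules of the two sides, left-hand side subtracted from right-hand side; reaction energies are ranked with their signs, the more negative being the lower, and not ranked at 1.0 kcal/mol or less apart; the four numbers rest on the structures optimised at B3LYP-D3(BJ)/def2-SVP, on which the harmonic frequencies are computed at the same level; only the kind of energy changes; level and medium stay B3LYP-D3(BJ)/def2-SVP and the gas phase; in the free energies the temperature is 298.15 K and each molecule is an ideal gas at 1 atm.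

In electronic energy the reaction energy of the methoxymethyl member is -25.4 kcal/mol and that of the 4-bromophenyl member -22.6 kcal/mol; the methoxymethyl member's reaction energy is the lower of the two, by 2.8 kcal/mol.

Taken in free energy, the reaction energy is -22.4 kcal/mol in the methoxymethyl member's case and -20.2 kcal/mol in the 4-bromophenyl member's; the two differ by 2.2 kcal/mol, with the methoxymethyl member the lower.

The difference, the 4-bromophenyl member's reaction energy less the methoxymethyl member's, is itself a reaction energy: that of a formal exchange, the 4-bromophenyl member's reaction run forwards and the methoxymethyl member's run backwards.

As the kind of energy changes, the methoxymethyl member's reaction energy shifts by +3.0 kcal/mol, the 4-bromophenyl member's by +2.4 kcal/mol; the difference reads +2.8 kcal/mol in electronic energy and +2.2 kcal/mol in free energy and so changes by 0.6 kcal/mol.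

The count for this class covers 271 pairs built from 249 reactions: a pair's difference changes by a median of 0.4 kcal/mol, against 2.0 kcal/mol for a reaction energy alone, both as sizes; in eight pairs out of ten the change is 0.8 kcal/mol or less; 198 pairs can be ranked in electronic energy, and in free energy the ranking is unchanged in 184, reversed in none and lost, as too close, in 14; that count includes this pair.

For one more pair from the class, take the difference in free energy to be its value in electronic energy: within 0.8 kcal/mol of that value eight times out of ten; in 184 of the 198 ranked pairs the lower member stays the same; for a single reaction energy the median shift is 2.0 kcal/mol, two times the difference's 0.4 kcal/mol or more; the 0.8 kcal/mol reflects how the differences scatter, not how accurate the harmonic treatment is.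

Carried over unchanged, this pair's difference would be off by 0.6 kcal/mol, within the 0.8 kcal/mol allowed; the ranking is the same both times: the methoxymethyl member lies lower in electronic energy and in free energy.

How often such an estimate holds was counted on some computed cases of the class; for further cases it may hold less often.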